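The bonds to be made and broken can be read from the labels of `CC=[C:4]=[O:1].C[C:2](Cl)=[C:3]=O>>C/C=[C:4]1\[O:1][C:3](=O)[C@@:2]1(C)Cl`. C2-C4 and C3-O1 form. C2-C3 and C4-O1 each drop to a single bond. Nothing else changes between the labelled atoms, and no atom is lost: the six carbons, two oxygens and the chlorine of the two partners all reappear in one molecule.

On the left stand two ketenes. In `CC=[C:4]=[O:1]` the central carbon C4 carries O1 on one side and, on the other, a carbon with a hydrogen and a methyl group. In `C[C:2](Cl)=[C:3]=O` the central carbon is C3, with an unlabelled oxygen on one side and C2 on the other, and C2 bears a methyl group and a chlorine. Each central carbon has two double bonds, and each ketene gives up one of them. The ketene with the chlorine gives up its carbon-carbon double bond and keeps its carbonyl. The other ketene gives up its carbon-oxygen double bond and keeps its carbon-carbon double bond.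

Now walk round the product, `C/C=[C:4]1\[O:1][C:3](=O)[C@@:2]1(C)Cl`. It holds a four-membered ring of three carbons and one oxygen, a lactone. From C4 the ring goes through O1 to C3, from C3 to C2, and from C2 back to C4. C3 is now the lactone carbonyl carbon, still doubly bonded to its unlabelled oxygen. C4 is a ring carbon with a double bond out of the ring to the carbon that bears the methyl group, so O1 is attached to an alkene carbon and the product is an enol ester as well as a lactone. C2 carries four different groups: methyl, chlorine, C3 and C4. The drawing fixes its configuration and the geometry of the double bond at C4.

How high is the barrier for this step?

No structure was relaxed in a solvent: each number there rests on single points at the gas-phase geometries and is set against the gas phase; energies are electronic, at B3LYP-D3(BJ)/def2-SVP, the barrier counted from the complex of the two partners; 0.5 kcal/mol or less counts as about the same. The calculation gives this step a barrier of 20.0 kcal/mol in the gas phase. The conductor-like model lowers the barrier by 3.5 kcal/mol in acetonitrile and lowers it by 1.8 kcal/mol in toluene. SMD lowers the barrier by 3.1 kcal/mol in acetonitrile and lowers it by 1.3 kcal/mol in toluene. For each solvent the two continuum models, the conductor-like one and SMD, give barriers within 0.5 kcal/mol of each other. The charges are IAO charges. As drawn, C2 is the carbon bearing the methyl group and the chlorine, C3 and C4 are the two central ketene carbons, and O1 is the oxygen on C4; at these atoms C2-C4 and C3-O1 form, and C2-C3 and C4-O1 each drop to a single bond. Signs aside, the labelled atoms bear about as much charge at the transition state as at the reactant end of the path. Of every 100 steps computed alike whose labelled atoms bear about as much charge, signs aside, at the transition state, acetonitrile in the conductor-like model lowers the barrier in 51, leaves it about the same in 33 and raises it in 16: this step is one of the 51 with the lower barrier; in SMD acetonitrile lowers this step's barrier.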